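The bonds to be made and broken stand in this one line, with their atom labels on it: `Fc1ccc([N:2]=[N+:8]=[N-:5])cc1.CO[C:7]#[C:3]C>>CO[c:7]1[n:2](-c2ccc(F)cc2)[n:8][n:5][c:3]1C`. As drawn, from left to right, this step is a 1,3-dipolar cycloaddition of an azide to an alkyne.

What do you have on the left? Two molecules. One is an aryl azide: a chain of three nitrogens, N2, N8 and N5, with N2 attached to a benzene ring. As drawn, N8 carries the formal plus charge and N5 the formal minus charge. The other molecule is an alkyne, with its triple bond between C7 and C3.

What has to be made? Two bonds form: N2-C7 and N5-C3. Look at where they start: N2 and N5 are the two ends of the nitrogen chain, and C7 and C3 are the two carbons of the triple bond. Five atoms, N2, N8, N5, C3 and C7, therefore close into the ring of a triazole on the right.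

And what has to be broken? Here you need to read the drawing with care. Every pair of atoms bonded on the left stays bonded on the right, and no bond between the labelled atoms is marked as breaking. C7-C3 is drawn as a triple bond on the left and as a ring bond on the right. N2-N8 and N8-N5 are drawn as double bonds in the azide and as ring bonds in the triazole. The formal charges of the azide are gone from the drawing of the product.

What does each reacting atom bear? N2 bears the aryl ring, and that ring has a fluorine on the carbon para to the one bonded to N2. N8 and N5 bear no group at all. C7 bears a methoxy group, attached through its oxygen, and C3 bears a methyl group. In the product, then, the methoxy-bearing C7 stands next to the aryl-bearing N2, and the methyl-bearing C3 stands next to N5.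

At the saddle point, the reacting atoms form a ring of five atoms. How far have the two new bonds come there?

At B3LYP-D3(BJ)/def2-SVP in the gas phase: electronic energies, counted from the complex of the two partners; a bond's progress is the share made of its change in Wiberg bond order between the path's two ends. 21.2 kcal/mol up to the saddle point, -67.3 kcal/mol from end to end of the path. The saddle point has N2-C7 at 2.20 Å (bond order 0.24) and N5-C3 at 2.22 Å (bond order 0.27). 20%: so far, on the mean, the two forming bonds have come at the saddle point; over 145 steps of the class, computed alike, the median is 22%, and the middle eight tenths run from 21% to 24%: this step lies at the lower edge of that span, within a point of its end. Halved at the median of their reaction energies, -66.6 kcal/mol, these steps show a median of 21% at the saddle points of the more downhill half and of 22% in the other half: within a point of each other: in this class the two halves do not part; this step is of the more downhill half. Its class beside two others computed alike, in the order of their median reaction energies; each gives that median and the median of how far the bonds have come at the saddle points: this step's class, 145 steps: -66.6 kcal/mol, 22%; a six-electron ring closure of a dienylketene to a cyclohexa-2,4-dienone, 94 steps: -28.2 kcal/mol, 28%; a four-electron ring opening of a 1-azetine, 284 steps: -6.2 kcal/mol, 46%. On a next step of this step's class allow for 2 points to either side of the class's median: eight of ten or more of its steps lie within that.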